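`CC(C)C[C:1](=[CH2:3])[CH2:4][O:7][S@:6](C)=O`

Bonds to make and break: C3-S6 and C4-O7, in `CC(C)C[C:1](=[CH2:3])[CH2:4][O:7][S@:6](C)=O>>CC(C)C[C:1]([CH2:3][S@@:6](C)(=O)=[O:7])=[CH2:4]`. As drawn, from left to right, this step is a [2,3] rearrangement of an allyl sulfinate to an allyl sulfone.

Reactant first. C1 is an alkene carbon carrying an isobutyl group, double-bonded to the methylene end C3 and singly bonded to the methylene carbon C4. C4 carries O7, and O7 is singly bonded to S6. S6 also holds a methyl group and one doubly bonded oxygen, and it is drawn as a stereocentre. Now the product. C3-S6 is the new bond, tying sulfur to the carbon that was the alkene end, and C4-O7 is lost. O7-S6 rises to a double bond. S6 in the sulfone has C3, the methyl group and two doubly bonded oxygens. C3-C1 drops to a single bond. C1-C4 rises to a double bond, and C4 is now the methylene end of the alkene. At the saddle point the reacting atoms form a ring of five atoms.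

Barriers are heights above the reactant at its lowest located minimum; the structures are the gas-phase ones throughout, and a solvent model is laid on them in single-point calculations; the barriers told here are electronic energies, all at B3LYP-D3(BJ)/def2-SVP. This step's barrier stands at 35.3 kcal/mol in the gas phase and at 31.9 kcal/mol in a conductor-like polarizable continuum model of acetonitrile, and the shift is -3.4 kcal/mol. Looking at all 96 counted steps of this class, the shift of the barrier has -3.2 kcal/mol as its median and -4.4 kcal/mol to -2.5 kcal/mol as the span of eight in ten; this step belongs to those counted and lies within that span. As for a further step of this class, the barrier in the conductor-like model of acetonitrile is estimated as the one in the gas phase less 3.2 kcal/mol; the margin on that is 1.2 kcal/mol, the farthest that the span runs from its median; the margin is as wide as the shift scatters in the class and says nothing of a model's accuracy. On the present step 35.3 kcal/mol less 3.2 kcal/mol comes out at 32.1 kcal/mol; in the conductor-like model of acetonitrile the calculation finds 31.9 kcal/mol, a distance of 0.2 kcal/mol, inside the margin; had nothing been taken off, 3.4 kcal/mol would lie between the two.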